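`CC(=O)[C:5](C)=[N+:8]=[N-:6].CC(=O)OC[C:1]#[C:3]C`

On the diazo carbon C5 sit a methyl group and an acetyl group, and C5 also carries the chain of nitrogens N8 and N6, with N6 at its end. The alkyne has a methyl group on C3 and, on C1, a methylene that carries an acetate ester. The step as drawn runs `CC(=O)[C:5](C)=[N+:8]=[N-:6].CC(=O)OC[C:1]#[C:3]C>>CC(=O)OC[C:1]1=[C:3](C)[N:6]=[N:8][C@@:5]1(C)C(C)=O`. The step drawn here, read from left to right, is a 1,3-dipolar cycloaddition of a diazo compound to an alkyne.

Two bonds form: C5-C1 and N6-C3. They close a five-membered ring of C1, C3, N6, N8 and C5 in the drawn product, which keeps the acetyl and methyl groups on C5 and the ester chain on C1. C5-N8 drops to a single bond, and C1-C3 goes from triple to double as drawn. The saddle point and the minima on both sides were optimised at B3LYP-D3(BJ)/def2-SVP in gas phase. At the saddle point the reacting atoms form a ring of five atoms, and the carbonyl group on C5 is s-trans, its oxygen on the side of its bond to C5 away from the double bond C5-N8. Every other level here is a single point on those geometries. How high does the barrier stand at each level? What reaction energy comes with each? How far does each single-point barrier lie from the barrier at the level of the geometry?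

Unless something else is named, an energy here is an electronic energy at B3LYP-D3(BJ)/def2-SVP in the gas phase and a barrier is counted from the separated molecules. On that footing the calculation arrives at an 11.3 kcal/mol barrier at B3LYP-D3(BJ)/def2-SVP in the gas phase, in electronic energy, above the separated molecules. Two of the single points share one basis set and differ in the functional. The opening one gives a 21.1 kcal/mol barrier at B3LYP/6-31G(d)//B3LYP-D3(BJ)/def2-SVP in the gas phase, in electronic energy, above the separated molecules. Its partner gives a 14.2 kcal/mol barrier at M06-2X/6-31G(d)//B3LYP-D3(BJ)/def2-SVP in the gas phase, in electronic energy, above the separated molecules. A different functional on a different basis set then yields a 15.9 kcal/mol barrier at ωB97M-V/def2-TZVP//B3LYP-D3(BJ)/def2-SVP in the gas phase, in electronic energy, above the separated molecules.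

Now the reaction energies, in the same sequence of levels. The level of the geometry returns a reaction energy of -50.7 kcal/mol at B3LYP-D3(BJ)/def2-SVP in the gas phase, in electronic energy, between the separate, relaxed molecules of the two sides. The single points open with a reaction energy of -41.1 kcal/mol at B3LYP/6-31G(d)//B3LYP-D3(BJ)/def2-SVP in the gas phase, in electronic energy, between the separate, relaxed molecules of the two sides. Next stands a reaction energy of -55.6 kcal/mol at M06-2X/6-31G(d)//B3LYP-D3(BJ)/def2-SVP in the gas phase, in electronic energy, between the separate, relaxed molecules of the two sides. The sequence closes with a reaction energy of -52.9 kcal/mol at ωB97M-V/def2-TZVP//B3LYP-D3(BJ)/def2-SVP in the gas phase, in electronic energy, between the separate, relaxed molecules of the two sides.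

Each barrier can now be set against the one at the level of the geometry, again in the same sequence. For the opening single point, in electronic energy in the gas phase, the change from B3LYP-D3(BJ)/def2-SVP to B3LYP/6-31G(d)//B3LYP-D3(BJ)/def2-SVP raises the barrier, counted from the separated molecules, by 9.8 kcal/mol. For its partner on the same basis set, in electronic energy in the gas phase, the change from B3LYP-D3(BJ)/def2-SVP to M06-2X/6-31G(d)//B3LYP-D3(BJ)/def2-SVP raises the barrier, counted from the separated molecules, by 2.9 kcal/mol. For the remaining single point, in electronic energy in the gas phase, the change from B3LYP-D3(BJ)/def2-SVP to ωB97M-V/def2-TZVP//B3LYP-D3(BJ)/def2-SVP raises the barrier, counted from the separated molecules, by 4.6 kcal/mol.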